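Start at the reactant end of the path, where the azide and the alkene are still two separate molecules, and read the drawing the way you read any scheme before committing material to it: `COC(=O)[N:7]=[N+:8]=[N-:1].C/[CH:3]=[CH:6]/C1CCC1>>COC(=O)[N:7]1[N:8]=[N:1][C@@H:6](C2CCC2)[C@@H:3]1C`

As drawn, from left to right, this step is a 1,3-dipolar cycloaddition of an azide to an alkene.

On the azide chain, N7 carries the methoxycarbonyl group, N8 is the central nitrogen and N1 is the terminal one. On the alkene, C3 carries a methyl group and C6 carries a cyclobutane ring, and these two groups are drawn trans across C3-C6. Two bonds form, N7-C3 and N1-C6, so N7, N8, N1, C6 and C3 close into a five-membered ring. In the drawn product, C3-C6 drops to a single bond and N7-N8 drops to a single bond, while N8 and N1 stand in a double bond inside the ring. The methyl group, the cyclobutane ring and the methoxycarbonyl group stay on the atoms that carried them, and the drawing leaves their own bonds as they are.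

What a synthetic chemist wants from a calculation on this step is plain: where the top of the climb lies on the way, how high that top is, and how far the bond changes have come there. Two conventions go with the numbers. Unless something else is named, barriers are counted from the complex of the two partners and given in electronic energy, in the gas phase, at B3LYP-D3(BJ)/def2-SVP. Bond orders are Wiberg bond orders in the IAO basis and charges are IAO charges.

Now follow the atoms along the path. Where does the transition state lie? The transition state lies at 42% of the stretch of the path in which the bonds change. The bonds to watch there are N7-C3 and N1-C6. At 42% of the stretch of the path in which the bonds change, the electronic energy at B3LYP-D3(BJ)/def2-SVP in the gas phase is 17.5 kcal/mol above the complex of the two partners, with N7-C3 at 2.21 Å (bond order 0.27), N1-C6 at 2.17 Å (0.34).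

How high is that top? For the climb, the calculation finds a 17.5 kcal/mol barrier at B3LYP-D3(BJ)/def2-SVP in the gas phase, in electronic energy, above the complex of the two partners. Right beside that comes a 22.8 kcal/mol barrier at ωB97M-V/def2-TZVP//B3LYP-D3(BJ)/def2-SVP in the gas phase, in electronic energy, above the complex of the two partners.

How far have the bond changes come at that top? Judged by how far the bond changes have come at the transition state, 32% on average (under 40% early, over 60% late), the transition state is early; the per cent of the stretch says where it lies on the way, which is another measure. For the shape of the whole step, the path runs in one stage.

Then look again at N7-C3 and N1-C6, now beyond the transition state. At 77% of the stretch of the path in which the bonds change, the electronic energy at B3LYP-D3(BJ)/def2-SVP in the gas phase is 4.3 kcal/mol above the complex of the two partners, with N7-C3 at 1.87 Å (bond order 0.68), N1-C6 at 1.73 Å (0.79).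

The point at 77% of that stretch is not the path's end: its energy stands 31.0 kcal/mol above the minimum at the product end of the path. The step as a whole carries a -26.7 kcal/mol reaction energy at B3LYP-D3(BJ)/def2-SVP in the gas phase, in electronic energy, between the minima at the two ends of the path.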